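Begin at the reactant end of the path, before any bond has started to change. What lies there? Two molecules, each with all its bonds as drawn, on the left of this step: `C=C[N:3]=[N+:5]=[N-:9].CC[C:6]#[C:1]C(=O)OC>>C=C[n:3]1[n:5][n:9][c:6](CC)[c:1]1C(=O)OC`. As drawn, from left to right, this step is a 1,3-dipolar cycloaddition of an azide to an alkyne.

Take the left-hand molecule. It is vinyl azide: a chain of three nitrogens, N3, N5 and N9, with a vinyl group on N3. Look at the formal charges as drawn: N5 carries a plus, N9 carries a minus, and N3 carries none. Which is the other molecule? It is an alkyne, and its triple bond joins C6 to C1. Neither alkyne carbon holds a hydrogen. C6 bears an ethyl group. C1 bears a methyl ester group, attached through its carbonyl carbon.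

What has to happen to get from these two molecules to the product? Follow the labels. N3-C1 forms, and that new bond joins the nitrogen carrying the vinyl group to the carbon carrying the ester group. N9-C6 forms as well, and that new bond joins the end nitrogen, which bears no group, to the carbon carrying the ethyl group. Count the new bonds, and you get two. Does anything break? As drawn, nothing does: every atom of both molecules is still there in the product.

What about the bonds between atoms that were already joined? C1-C6 is a triple bond in the alkyne and a ring bond in the product. N3-N5 and N5-N9 are double bonds in the azide and ring bonds in the product.

And what is the product? It is one molecule with a five-membered ring of three nitrogens and two carbons: N3, N5, N9, C6 and C1, in that order around it. The vinyl group is still on N3, the ester group on C1 and the ethyl group on C6. You now find the ester group and the vinyl group on neighbouring ring atoms, and the ethyl group stands next to N9.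

How far a bond has come means the share that it has made of its change in Wiberg bond order between the path's two ends; energies are electronic, at B3LYP-D3(BJ)/def2-SVP, in the gas phase, counted from the complex of the two partners. 18.4 kcal/mol is the barrier, -69.2 kcal/mol the reaction energy. At the saddle point N3-C1 measures 2.20 Å (bond order 0.25) and N9-C6 measures 2.22 Å (bond order 0.27). The 154 steps of its class, computed alike, have a median of 22% for how far the two forming bonds have come at the saddle point, and eight of ten lie between 21% and 24%; here it is 20% on the mean: this step lies at the lower edge of that span, within a point of its end. Of these steps the half with a reaction energy of -66.5 kcal/mol or under has its saddle points at a median of 21%, the other half at 22%: within a point of each other: in this class the two halves do not part; this step is of the more downhill half. Three classes, computed alike and ordered by their median reaction energies, each with that median and, behind it, the median of how far the bonds have come at its saddle points: this step's own class, 154 steps: -66.5 kcal/mol, 22%; 39 steps of the kind an uncatalysed four-centre hydrosilylation of carbon dioxide: -12.1 kcal/mol, 49%; 54 steps of the kind a loss of dinitrogen from a diazirine to a carbene: +2.2 kcal/mol, 37%. In this step's class the bonds have come within 2 points of the class's median in eight of ten or more of the steps: so much to allow for on a next step of the class. At the more reliable ωB97M-V/def2-TZVP the median reaction energy for the loss of dinitrogen from a diazirine to a carbene would be about -3 kcal/mol in place of +2.2 kcal/mol, so over half of the steps counted for it are downhill, not uphill.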